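Question: what happens in the step `c1coc([C:4]#[N+:8][CH-:6][C:5]2=[C:3]([CH3:9])CCCC2)c1>>c1coc(/[CH:4]=[N:8]/[CH:6]=[C:5]2/CCCC[C:3]2=[CH2:9])c1`, and what barrier does the calculation give for it?

H9-C4 has to be made and H9-C9 has to be broken. The step drawn here, read from left to right, is a [1,6] shift of hydrogen from a methyl group, cis to the dipole on the far carbon of the vinyl group, to the nitrile carbon of a C-vinyl nitrile ylide, giving a 2-azatriene.

In the reactant, C4 bears a furan ring through the ring carbon next to oxygen and carries a triple bond to N8. N8 has a formal positive charge and is joined by a single bond to C6, which has a formal negative charge and one hydrogen. C6 is attached to C5, a member of a six-membered carbocycle in which C3-C5 is the one double bond. C3 is the ring neighbour of C5 and bears the methyl carbon C9, and H9 is one of the three hydrogens on C9. The other four ring atoms are methylene carbons.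

C9-C3 rises to a double bond, C5-C6 rises to a double bond, and C3-C5 drops to a single bond. The product has no formal charges. C4 now bears the former H9 and a double bond to N8, C9 is a methylene end with two hydrogens, and the ring carries two double bonds outside it, at C3 and at C5.

On geometries from B3LYP-D3(BJ)/def2-SVP throughout: electronic energies in the gas phase, with barriers from the reactant at its lowest located minimum. This step's barrier reads 17.5 kcal/mol at M06-2X/def2-TZVP and 16.5 kcal/mol at ωB97M-V/def2-TZVP, a move by -1.0 kcal/mol. The moves of 166 steps computed alike in its class have the median -1.0 kcal/mol; between -1.5 kcal/mol and -0.7 kcal/mol fall eight of ten moves: this step lies inside that span. The barrier at ωB97M-V/def2-TZVP of a next step computed alike is estimated by its barrier at M06-2X/def2-TZVP with the class's median added, give or take 0.5 kcal/mol: in eight of ten cases or more a counted step stayed within the allowance. This step's own barriers, 17.5 kcal/mol at M06-2X/def2-TZVP and 16.5 kcal/mol at ωB97M-V/def2-TZVP, differ by 1.0 kcal/mol; counting the median in, the sum is 16.5 kcal/mol, the distance 0.0 kcal/mol: within the allowance. This step is one of the 166 steps counted.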